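Student: When carbonic acid meets formaldoxime in this step, which bonds change, and how high is the barrier?

Look at what sits on the reacting atoms. In `O[C:5](O)=[O:6]` the carbon C5 carries two hydroxyl groups and a double bond to O6. In `C=[N:1][OH:4]` the nitrogen N1 is doubly bonded to a methylene group and singly bonded to O4, which bears a hydrogen. The product is one molecule, `C=[N:1][O:6][C:5](O)(O)[OH:4]`. There C5 has four single bonds to oxygen: three hydroxyl groups, one of them built on O4, and the link through O6 to N1.

Set the two drawings side by side. C5-O4 forms. O6-N1 forms. O4-N1 breaks. C5-O6 drops to a single bond. The four reacting atoms C5, O6, N1 and O4 make a ring of four atoms at the saddle point, so the hydroxyl group on N1 is exchanged for O6 within that ring.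

What would one expect from the drawings alone? The forecaster reasoned that a four-centre exchange of this kind, with lone pairs repelling one another around the ring, should be costly. It thought the two hydroxyl groups on C5 would help a developing tetrahedral carbon somewhat, but expected them to change the cost hardly at all. The forecaster argued that the nitrogen-oxygen single bond is the weakest bond in play and should therefore be stretched a good deal at the saddle point. It reasoned that the new bond from C5 to O4 would come late, since the carbon would have to rehybridise and the carbonyl group would have to be disrupted. The forecaster concluded that the breaking bond would be further along than this forming one.

Now the geometry of the saddle point. The calculation gives lengths of 1.61 Å for C5-O4 and 2.12 Å for O6-N1 and 1.98 Å for O4-N1 at the transition state. On the forming bond at carbon: the forecast of 1.95 Å for C5-O4 came out 0.34 Å too long. On the breaking bond: the forecast of 1.85 Å for O4-N1 came out 0.13 Å too short, which counts as a hit.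

Lengths of different kinds of bond are awkward to set against each other, and bond orders serve here; the charges are IAO charges and the bond orders are of Wiberg's kind, in the IAO basis, at B3LYP-D3(BJ)/def2-SVP on the data set's geometries. How far has each bond come? On the bond at carbon, C5-O4 has made 63% of its change in bond order at the transition state, and on the bond that breaks, O4-N1 has made 58% of its change in bond order. On these two bonds: the blind forecast that O4-N1 would be further along than C5-O4 at the transition state does not hold: at the transition state, C5-O4 and O4-N1 are about equally far along. The third bond of the exchange is O6-N1, and O6-N1 has made 35% of its change in bond order at the transition state. At the transition state, C5-O4 is further along than O6-N1, and at the transition state, O4-N1 is further along than O6-N1. The old carbonyl bond appears as C5-O6 with a bond order of 1.25 at the transition state. For the saddle point as a whole, on average the three forming and breaking bonds stand at 52% of their change in bond order, and the transition state is central.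

Where does the charge sit in the ring? The calculation finds C5 with a charge of 0.71 e at the transition state and N1 with a charge of 0.01 e. The two oxygens show O6 with a charge of -0.55 e and O4 with a charge of -0.48 e.

Only now the energies, with a word on how they are counted: barriers are counted from the separate reactants, each as the data set optimised it on its own; unless something else is named they are given in electronic energy, in the gas phase, at B3LYP-D3/TZVP. Bond orders and charges are ours, at B3LYP-D3(BJ)/def2-SVP on the geometries of the RGD1 data set; the energies are that set's own, at B3LYP-D3/TZVP; the set assigned the saddle point to this reaction with a trained classifier, and it reports no path followed from it at a DFT level. The calculation gives a barrier of 61.0 kcal/mol in electronic energy at B3LYP-D3/TZVP in the gas phase (above the separate reactants, each as the data set optimised it on its own). On its height: the blind forecast of 48.0 kcal/mol for the barrier in electronic energy at B3LYP-D3/TZVP in the gas phase (above the separate reactants, each as the data set optimised it on its own) came out 13.0 kcal/mol too low. How do the two sides compare? The calculation gives a reaction energy in electronic energy at B3LYP-D3/TZVP in the gas phase (between the molecules of the two sides, each as the data set optimised it on its own) that comes to -2.8 kcal/mol. For the way back it gives a reverse barrier of 63.8 kcal/mol in electronic energy at B3LYP-D3/TZVP in the gas phase (above the product as the data set optimised it on its own).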